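Let us start with what stands on the board: `C/[N:5]=[N+:7](\C)[N-:6]C(=O)C(F)(F)F.CO/[CH:9]=[CH:8]/C>>CO[C@H:9]1[N:5](C)[N:7](C)[N:6](C(=O)C(F)(F)F)[C@@H:8]1C`. On the left, N5 carries a methyl group, the middle atom N7 carries a methyl group and the formal positive charge, and N6 carries the formal negative charge and a trifluoroacetyl group. On the alkene, C9 bears a methoxy group and C8 bears a methyl group. N5-C9 and N6-C8 are the two new bonds, and they close a five-membered ring of C9, N5, N7, N6 and C8. In the drawing, N5-N7 drops to a single bond, and C9-C8 drops to a single bond. The step drawn here, read from left to right, is a 1,3-dipolar cycloaddition of an azimine to an alkene.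

We are looking at one saddle point, the exo one. It and the minima on both sides are optimised at B3LYP-D3(BJ)/def2-SVP, and every other level we take up is a single point on those structures. So we have two questions for the board. How high is the barrier at the geometry's own level, and what does the reaction energy come to there? And what does each of the other levels give for this same saddle point?

Unless something else is named, an energy here is an electronic energy at B3LYP-D3(BJ)/def2-SVP in the gas phase, and a barrier is counted from the separated molecules. On that footing the calculation finds a barrier in electronic energy above the separated molecules at B3LYP-D3(BJ)/def2-SVP in the gas phase that comes to 6.4 kcal/mol. For the step as a whole we write down a reaction energy of -45.6 kcal/mol in electronic energy between the separate, relaxed molecules of the two sides at B3LYP-D3(BJ)/def2-SVP in the gas phase.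

Now we keep the basis set and change the functional, which brings us to ωB97X-D/def2-SVP. Here the saddle point has a barrier in electronic energy above the separated molecules at ωB97X-D/def2-SVP//B3LYP-D3(BJ)/def2-SVP in the gas phase that comes to 9.6 kcal/mol. The two ends of the step stand apart by a reaction energy of -53.8 kcal/mol in electronic energy between the separate, relaxed molecules of the two sides at ωB97X-D/def2-SVP//B3LYP-D3(BJ)/def2-SVP in the gas phase. We note the shift on the board: in electronic energy in the gas phase, the change from B3LYP-D3(BJ)/def2-SVP to ωB97X-D/def2-SVP//B3LYP-D3(BJ)/def2-SVP raises the barrier, counted from the separated molecules, by 3.2 kcal/mol.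

Next on the board is M06-2X/6-31G(d), where a different basis set comes in as well. This single point yields a barrier in electronic energy above the separated molecules at M06-2X/6-31G(d)//B3LYP-D3(BJ)/def2-SVP in the gas phase that comes to 9.6 kcal/mol. Beside it we write a reaction energy of -52.3 kcal/mol in electronic energy between the separate, relaxed molecules of the two sides at M06-2X/6-31G(d)//B3LYP-D3(BJ)/def2-SVP in the gas phase. Again we note the shift: in electronic energy in the gas phase, the change from B3LYP-D3(BJ)/def2-SVP to M06-2X/6-31G(d)//B3LYP-D3(BJ)/def2-SVP raises the barrier, counted from the separated molecules, by 3.2 kcal/mol.

We stay with that functional and change the basis set, which takes us to M06-2X/def2-TZVP. The saddle point now carries a barrier in electronic energy above the separated molecules at M06-2X/def2-TZVP//B3LYP-D3(BJ)/def2-SVP in the gas phase that comes to 16.5 kcal/mol. The step as a whole comes with a reaction energy of -43.5 kcal/mol in electronic energy between the separate, relaxed molecules of the two sides at M06-2X/def2-TZVP//B3LYP-D3(BJ)/def2-SVP in the gas phase. The last line on the board is the shift: in electronic energy in the gas phase, the change from B3LYP-D3(BJ)/def2-SVP to M06-2X/def2-TZVP//B3LYP-D3(BJ)/def2-SVP raises the barrier, counted from the separated molecules, by 10.1 kcal/mol. Endo and exo go by the alkene's methyl group here, and not by its ether group.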